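A: One look at the structures: `C1CC([C@@H](C(=C1)C)/[CH:9]=[CH:8]/[C:1](CC(C(OCC)=O)=O)=[O:4])(C)C.C[S-:6]>>[S:6]([C@H:9]([C@H]1C(C)(C)CCC=C1C)/[CH:8]=[C:1](/CC(C(=O)OCC)=O)[O-:4])C`. First, the forecaster thought of a soft sulfur anion attacking C9 of an enone. It expected electron density to be pushed through C8 onto O4, giving an enolate.

B: What class of step are we dealing with?

A: The drawing shows a conjugate addition of a thiolate to an unsaturated carbonyl compound.

B: What did the forecaster reason about the barrier?

A: The forecaster reasoned that a bare anion in the gas phase should be very reactive, with its charge unscreened. It expected a small intrinsic barrier for addition to an activated alkene. The forecaster judged the acceptor to be quite good, because the neighbouring ketoester should pull electron density through the methylene group.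

B: And what would push the barrier up?

A: The forecaster pictured the sulfur anion bound against the methylene hydrogens between the two carbonyl groups. That contact should be partly given up when sulfur moves to C9. The forecaster also expected the ring on C9 to hamper the approach. Conjugation in the enone should be lost when C9 pyramidalizes.

B: What about the forming bond?

A: The forecaster reasoned that the addition should not be strongly exothermic, because the thiolate should be fairly stabilized. It expected a transition state neither very early nor very late. The forming bond should be clearly longer than a finished sulfur-carbon bond.

B: Then on to the calculation. What kind of calculation is it?

A: The origin of both geometries and energies is the neural network potential OrbMol v2. The potential approximates ωB97M-V with def2-TZVPD. Geometries and energies both include a correction from a small network taught on like steps at the potential's target DFT level. The scale is gas-phase electronic energy, from the complex of the two partners.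

B: How high does the barrier lie?

A: The calculation shows a 1.3 kcal/mol barrier. The blind forecast of 10.0 kcal/mol for the barrier proved 8.7 kcal/mol too high. The barrier counts from a single arrangement and conformer of the partners, and a lower one is not ruled out.

B: And the energy of the whole step?

A: For the step as drawn, there is a reaction energy of -10.5 kcal/mol, from one end of the path to the other.

B: What do the bonds look like at the saddle point?

A: GFN2-xTB provided charges and Wiberg bond orders. The saddle point shows a bond order of 0.32 for C9-S6 in the transition structure, beside a bond order of 1.55 for C8-C9. Around the carbonyl carbon, it shows a bond order of 1.21 for C1-C8 and a bond order of 1.64 for C1-O4.

B: What about the two partners?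

A: The methanethiolate has given up electron density at the transition state, and the substrate has taken up electron density at the transition state.

B: Last, the distance between sulfur and carbon.

A: The optimised structures place C9-S6 at 1.88 Å at the product end and C9-S6 at 2.59 Å in the transition state. The guess of 2.40 Å for C9-S6 ended up 0.19 Å too short. One barrier of the step, forward or back, is near the error of the method. The saddle point lies below the separated partners.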